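`CCC[C:4]#[N+:7][S-:5].C1CC1[CH:2]=[CH2:8]>>CCC[C:4]1=[N:7][S:5][C@@H:2](C2CC2)[CH2:8]1`

`CCC[C:4]#[N+:7][S-:5].c1cc([CH:2]=[CH2:8])co1>>CCC[C:4]1=[N:7][S:5][C@@H:2](c2ccoc2)[CH2:8]1`

The two reactions shown share their class: either one, taken from left to right as drawn, is a 1,3-dipolar cycloaddition of a nitrile sulfide to an alkene.

The cyclopropyl member and the 3-furyl member start from the same nitrile sulfide: a chain of C4, N7 and S5 with a propyl group on C4, a formal positive charge on N7 and a formal negative charge on S5. The partner on the left-hand side is in each case a terminal alkene, with C8 as its methylene end and C2 as the carbon that bears the group. The right-hand side of each member is one neutral molecule, built around a five-membered ring of C4, N7, S5, C2 and C8. Two bonds stand there that the left-hand side lacks: C4-C8 forms and S5-C2 forms. C4-N7 drops to a double bond, and C8-C2 drops to a single bond. No pair of labelled atoms is left wholly unbonded. The one group that is changed is the group on C2: a cyclopropyl group in the cyclopropyl member, a 3-furyl group in the 3-furyl member. On the left-hand side it sits on the alkene carbon C2. On the right-hand side it sits on that same atom, now a ring carbon bonded to S5 and C8, and so it stands directly on an atom whose bonds change.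

For both members the reaction energy is taken between the separate, relaxed molecules of the two sides, right-hand side less left-hand side; the structures of reactants and products were optimised once, in the gas phase, and both media use them; what is compared throughout is the electronic reaction energy at B3LYP-D3(BJ)/def2-SVP; two reaction energies within 1.0 kcal/mol of each other are too close to call; otherwise the more negative one is named as the lower.

For the reaction energy in the gas phase the calculation returns -43.8 kcal/mol for the cyclopropyl member and -41.4 kcal/mol for the 3-furyl member; the cyclopropyl member's reaction energy is the lower of the two, by 2.4 kcal/mol.

The cyclopropyl member's reaction energy in a conductor-like polarizable continuum model of toluene amounts to -42.5 kcal/mol, the 3-furyl member's to -39.7 kcal/mol; the two differ by 2.8 kcal/mol, with the cyclopropyl member the lower.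

Subtracting the cyclopropyl member's reaction energy from the 3-furyl member's gives the energy of a formal exchange: the 3-furyl member's reaction forwards, the cyclopropyl member's backwards.

As the medium changes, the cyclopropyl member's reaction energy shifts by +1.3 kcal/mol, the 3-furyl member's by +1.7 kcal/mol; that takes the difference from +2.4 kcal/mol to +2.8 kcal/mol: a change of 0.4 kcal/mol.

Within the class (1,131 counted pairs from 621 reactions), a pair's difference changes by a median of 0.4 kcal/mol, against 1.4 kcal/mol for a reaction energy alone, both as sizes; in eight pairs out of ten the change is 0.8 kcal/mol or less; of 879 pairs with a lower member in the gas phase, that member is still the lower in the conductor-like model of toluene in 854, the other one in 1, and the call is too close in 24; this pair is part of that count.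

Given a further pair from this class, take the difference as it stands in the gas phase and use that value in the conductor-like model of toluene: eight pairs out of ten stay within 0.8 kcal/mol; of the 879 ranked pairs the ranking survives in 854; single reaction energies are shifted at least twice as much, 1.4 kcal/mol against 0.4 kcal/mol in the median; the 0.8 kcal/mol reflects how the differences scatter, not how accurate the continuum model is.

For this pair the rule is off by 0.4 kcal/mol, a miss within the 0.8 kcal/mol that covers eight pairs in ten; the cyclopropyl member stays the lower member, in the gas phase and in the conductor-like model of toluene.

How often such an estimate holds was counted on some computed cases of the class; for further cases it may hold less often.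

With the geometries unchanged, a better level, ωB97M-V/def2-TZVP, gives gas-phase reaction energies of -50.3 kcal/mol for the cyclopropyl member and -48.4 kcal/mol for the 3-furyl member.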